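`C/[N+:8]([CH2-:9])=[CH:5]/[C:4](C)=[O:7].FC(F)(F)C[C:2]#[CH:6]`

The forecaster thought of the acetyl group on C5 the moment it saw this step: `C/[N+:8]([CH2-:9])=[CH:5]/[C:4](C)=[O:7].FC(F)(F)C[C:2]#[CH:6]>>C[N:8]1[CH2:9][C:2](CC(F)(F)F)=[CH:6][C@@H:5]1[C:4](C)=[O:7]`. The step drawn here, read from left to right, is a 1,3-dipolar cycloaddition of an azomethine ylide to an alkyne. Partner A is `[CH2-:9]/[N+:8](C)=[CH:5]\[C:4](C)=[O:7]`, which bears C4, C5, O7, N8 and C9, and partner B is `[CH:6]#[C:2]CC(F)(F)F`, which bears C2 and C6.

I read the drawing and commit to it. C5 carries the acetyl group and is double-bonded to N8. C9 is the methylene end on N8, drawn with the negative charge. C2 carries the trifluoroethyl group. C6 is the terminal alkyne carbon. Two bonds form: C5-C6 and C9-C2. The product holds a five-membered ring.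

Now the forecaster's line of thought. The forecaster reasoned that the acetyl group would pull electron density from C5. It reasoned that the nucleophilic character of the ylide would gather on C9, which is probably mistaken, as the enolate-like C5 is the likelier nucleophilic end. It reasoned that the trifluoromethyl group would polarize the alkyne enough for C2 to accept attack from C9, probably also a mistake, as that group's pull would, if anything, make the terminal C6 more electrophilic. The forecaster expected C9-C2 to be clearly shorter than C5-C6 at the transition state. Both distances should still lie well beyond bonding distance, it argued.

The barrier came next in its reasoning. The forecaster judged the ylide a reactive dipole that the acetyl group would stabilize. It expected the weakly activated alkyne to add to the electronic barrier. It expected the lost rotational and translational freedom to push the free-energy barrier up further. The forecaster pictured two bonds in their early stages of formation and an alkyne only modestly bent. It concluded that the transition state would be central.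

I go to the calculation now. The path has a single stage. The saddle point has a single imaginary frequency of 360i cm-1. I look inside that mode. C5-C6 makes up 30% of the stretching of the two forming bonds in the imaginary mode, and C9-C2 makes up 70% of the stretching of the two forming bonds in the imaginary mode.

Distances now. On the acetyl side the optimised structure has a C5-C6 distance of 2.48 Å at the transition state. The forecast of 2.45 Å for C5-C6 was 0.03 Å too short, which counts as a hit. Then the methylene end, where the structure has a C9-C2 distance of 2.32 Å. For C9-C2, the forecast of 2.25 Å for C9-C2 was 0.07 Å too short, which counts as a hit. In the product I find a C5-C6 distance of 1.51 Å at the product end of the path and a C9-C2 distance of 1.51 Å.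

How far have the bonds come at the saddle point? By bond order is meant the Wiberg bond order in the IAO basis, by charge the IAO charge, at B3LYP-D3(BJ)/def2-SVP. The two forming bonds stand at a C5-C6 bond order of 0.21 at the transition state and a C9-C2 bond order of 0.27. C5-C6 has made 21% of its change in bond order, and C9-C2 has made 27% of its change in bond order. On average the two forming bonds stand at 24% of their change in bond order. I also note a synchronicity of 0.87 at the transition state. The alkyne and the ylide frame show a C6-C2 bond order of 2.58 at the transition state and a C9-N8 bond order of 1.39. The acetyl group shows a C5-C4 bond order of 1.15 and a C4-O7 bond order of 1.69. The blind forecast that the transition state would be central does not hold: the transition state is early.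

Charge crosses between the partners: partner A has given up 0.11 e of charge at the transition state, and partner B has taken up 0.11 e of charge at the transition state. The orbitals come next. The gap from the HOMO of partner B to the LUMO of partner A at B3LYP-D3(BJ)/def2-SVP, 6.7 eV, is larger than the gap from the HOMO of partner A to the LUMO of partner B at B3LYP-D3(BJ)/def2-SVP, 5.7 eV.

Now I need energies. What follows is free energy (harmonic, 1 atm) at ωB97M-V/def2-TZVP on geometries from B3LYP-D3(BJ)/def2-SVP in the gas phase, with each barrier counted from the complex of the two partners, wherever nothing else is named. Partner A pays an electronic distortion energy of partner A of 8.6 kcal/mol at B3LYP-D3(BJ)/def2-SVP in the gas phase. Partner B pays an electronic distortion energy of partner B of 10.3 kcal/mol at B3LYP-D3(BJ)/def2-SVP in the gas phase. Against those costs I set an electronic interaction energy of -17.4 kcal/mol between the two distorted partners at the transition state at B3LYP-D3(BJ)/def2-SVP in the gas phase. The whole step closes with a reaction energy of -57.5 kcal/mol between the minima at the two ends of the path, in free energy (harmonic, 1 atm) at ωB97M-V/def2-TZVP//B3LYP-D3(BJ)/def2-SVP in the gas phase.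

Then the climb itself: level after level on the same structures (the saddle point and the minima on both sides, from B3LYP-D3(BJ)/def2-SVP), the barrier in free energy (harmonic, 1 atm) above the complex of the two partners in the gas phase reads 13.4 kcal/mol at B3LYP-D3(BJ)/def2-SVP, 14.5 kcal/mol at M06-2X/def2-TZVP, 12.2 kcal/mol at PBE0-D3(BJ)/def2-TZVP, 15.0 kcal/mol at ωB97X-D/6-311+G(d,p) and 14.5 kcal/mol at ωB97M-V/def2-TZVP. The blind forecast of 17.0 kcal/mol for the barrier in free energy (harmonic, 1 atm) above the complex of the two partners at ωB97M-V/def2-TZVP//B3LYP-D3(BJ)/def2-SVP in the gas phase was 2.5 kcal/mol too high.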